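Question: for the fragmentation `C=[CH:3][C@H:4](C)[C:1](=O)[NH2:7]>>C[CH:4]=[C:1]=O.C=[CH:3][NH2:7]`, how high is the barrier, how long are the changing bonds to nitrogen at the saddle point, and where along the path does that saddle point lie?

The forecaster could see the drawn structures, the list of bonds that change, and the level and medium asked for. It could see no energy, no distance and no bond order of the calculation. The structures themselves say this much. In the reactant `C=[CH:3][C@H:4](C)[C:1](=O)[NH2:7]` the amide carbon C1 carries the amino nitrogen N7 and is joined to C4, and C4 carries a methyl group and the vinyl carbon C3. The products are `C[CH:4]=[C:1]=O` and `C=[CH:3][NH2:7]`. To get there, N7-C3 forms, C4-C3 breaks and C1-N7 breaks, while C4-C1 rises to a double bond. The reacting atoms N7, C1, C4 and C3 form a ring of four atoms at the transition state.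

The forecaster reasoned that a shift through four centres would be geometrically awkward and electronically poorly matched, so that the barrier should be very high. It thought that the nitrogen could migrate readily toward carbon, and that the carbonyl oxygen would help the developing cumulene. It also thought that C3 would not be an activated acceptor, and that C4-C3 would get only a small amount of help in breaking. The forecaster judged that turning an amide and an alkene into a ketene and an enamine would cost much energy. From this the forecaster inferred that the transition state should look like the products. It therefore expected C1-N7 to be strongly stretched there, and it expected N7-C3 to be somewhat longer still though clearly forming.

Now the geometry. At the start of the path the amide bond appears with a C1-N7 distance of 1.37 Å at the reactant end of the path. The optimised saddle point has a C1-N7 distance of 1.56 Å at the transition state. For this breaking bond, the forecast of 1.95 Å for C1-N7 was 0.39 Å too long. The new bond to nitrogen comes next: the same structure shows an N7-C3 distance of 1.68 Å, and it ends as an N7-C3 distance of 1.39 Å at the product end of the path. The blind forecast of 2.05 Å for N7-C3 at the transition state was 0.37 Å too long. The carbon-carbon bond that breaks goes from a C4-C3 distance of 1.51 Å at the reactant end of the path to a C4-C3 distance of 1.97 Å at the transition state.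

Then the energy, and with it the convention: barriers are counted from the minimum at the reactant end of the path; unless something else is named they are given in electronic energy, in the gas phase, at M06-2X/def2-TZVP//B3LYP-D3(BJ)/def2-SVP. The products lie at a reaction energy of 35.5 kcal/mol in electronic energy between the minima at the two ends of the path at M06-2X/def2-TZVP//B3LYP-D3(BJ)/def2-SVP in the gas phase. The calculation finds a 95.6 kcal/mol barrier in electronic energy above the minimum at the reactant end of the path at M06-2X/def2-TZVP//B3LYP-D3(BJ)/def2-SVP in the gas phase. On the height of the climb, the blind forecast of 62.0 kcal/mol for the barrier in electronic energy above the minimum at the reactant end of the path at M06-2X/def2-TZVP//B3LYP-D3(BJ)/def2-SVP in the gas phase was 33.6 kcal/mol too low.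

What remains is how far each bond has come at the saddle point. A word on definitions: the bond orders are of Wiberg's kind, in the IAO basis and the charges are IAO charges, at B3LYP-D3(BJ)/def2-SVP. Bond by bond, N7-C3 stands at 59% of its change in bond order at the transition state, and C4-C3 stands at 50% of its change in bond order. For the amide bond, C1-N7 stands at 36% of its change in bond order. Over all of them, the three forming and breaking bonds have made 48% of their change in bond order on average. As to the place of the saddle point on the path, the blind forecast that the transition state would be late does not hold: the saddle point is central.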